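`CO[C@@:1]1(c2ccoc2)[CH:6]=[CH:9][C:7]1=O`

What happens to C7-C1 and the bonds around it in `CO[C@@:1]1(c2ccoc2)[CH:6]=[CH:9][C:7]1=O>>CO/[C:1](c1ccoc1)=[CH:6]/[CH:9]=[C:7]=O`?

The step drawn here, read from left to right, is an electrocyclic ring opening of a cyclobutenone to a vinylketene.

Start with the one bond that breaks: C7-C1 is gone on the product side. No two atoms that stand apart on the left are bonded on the right. The molecule on the left is a ketone in a four-membered ring of carbon atoms. In that ring, C7 carries the carbonyl oxygen, and C6 and C9 share the double bond. C1 is bonded to C7 and C6, and it also carries a methoxy group and a furan ring, joined through a ring carbon that is not bonded to the ring oxygen. With four different partners, C1 is drawn as a stereocentre of defined configuration. The molecule on the right is an open chain running C1, C6, C9, C7 and ending in the carbonyl oxygen. Its C7 stands between two double bonds, one to C9 and one to that oxygen. C7-C9 rises to a double bond, C6-C1 rises to a double bond, and C9-C6 drops to a single bond. C1 now has three partners: the methoxy oxygen, the furan ring and C6. The C6-C1 double bond is drawn with the methoxy oxygen and C9 on opposite sides.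

Only the level of the energy changes: the geometries are those of B3LYP-D3(BJ)/def2-SVP; a reaction energy is the difference between the reactant and the product, each at its lowest located minimum; the energies are electronic, in the gas phase.

The reaction energy of this step is -11.6 kcal/mol at B3LYP-D3(BJ)/def2-SVP, -12.6 kcal/mol at B3LYP-D3(BJ)/def2-TZVP, a shift of -1.0 kcal/mol.

For this class (919 counted steps), shifts run from -2.9 kcal/mol to -0.7 kcal/mol in eight cases of ten, with a median of -1.8 kcal/mol; this step, one of those counted, lies inside that span.

For a further step of this class, its reaction energy at B3LYP-D3(BJ)/def2-SVP less 1.8 kcal/mol stands for the one at B3LYP-D3(BJ)/def2-TZVP, allowing 1.1 kcal/mol, as far as that span reaches from the median; such a margin covers the move from one level to the other and says nothing of the error left at the second.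

On this step: -11.6 kcal/mol less 1.8 kcal/mol gives -13.4 kcal/mol; at B3LYP-D3(BJ)/def2-TZVP the calculation gives -12.6 kcal/mol, a gap of 0.8 kcal/mol, inside the margin.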